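`C[N+:8](C)([O-:9])[CH2:1][C:2]#[C:5]c1cccnc1`

C5-O9 has to be made and C1-N8 has to be broken, in this step as drawn: `C[N+:8](C)([O-:9])[CH2:1][C:2]#[C:5]c1cccnc1>>C[N:8](C)[O:9][C:5](c1cccnc1)=[C:2]=[CH2:1]`.

As drawn, from left to right, this step is a [2,3] shift of propargylamine N-oxides to O-allenyl hydroxylamines.

The left side is one molecule, neutral overall, with separated formal charges: N8 carries a plus and O9 carries a minus. N8 is a four-bonded nitrogen holding two methyl groups, O9 and the methylene carbon C1. C1 is bonded to C2, the triple bond lies between C2 and C5, and C5 carries the pyridine ring, with one ring carbon between the point of attachment and the ring nitrogen.

The right side is also one molecule, an isomer of the left side, and it has no formal charges at all. C1, C2 and C5 make up an allene, with C1 as its methylene end. C5 holds the pyridine ring and O9, and O9 is bonded to N8, the nitrogen of a dimethylamino group.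

The new C5-O9 bond joins two atoms that are connected in the reactant only through N8, C1 and C2. With C1-N8 gone, the formal plus on N8 and the formal minus on O9 are gone as well. C2-C1, single in the reactant, is a double bond in the product, and C5-C2, triple in the reactant, is a double bond there too.

Both reaction energies are differences between the reactant and the product, each at its lowest located minimum, product side less reactant side; energies, geometries and harmonic frequencies alike come from B3LYP-D3(BJ)/def2-SVP, gas phase; throughout this class one molecule becomes another; each species counts as an ideal gas at 1 atm, 298.15 K; what is called the entropy term is minus the temperature times the change of entropy: plus where entropy is lost, minus where it is gained.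

The correction of this step is -2.1 kcal/mol: its reaction energy is -19.5 kcal/mol in electronic energy and -21.6 kcal/mol in free energy.

The number of molecules stays the same, so translation and nearly all rotation carry over: the entropy term alone comes to -1.0 kcal/mol; zero-point energy and thermal enthalpy make up the other -1.1 kcal/mol of the correction.

Over 17,607 computed steps of every class in which one molecule becomes another (up to 26 non-hydrogen atoms), the corrections centre on a median of +0.1 kcal/mol, with four in five between -1.6 kcal/mol and +3.1 kcal/mol; a step of an unknown class can go by the rule by the count of molecules: its electronic reaction energy alone, with a margin of 3.0 kcal/mol.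

Narrowed to this class (36 counted steps) the median correction is -1.8 kcal/mol and four in five fall between -2.7 kcal/mol and -1.6 kcal/mol; the step told here stands inside that range.

The class's rule gives a further step's reaction energy in free energy as its electronic reaction energy less 1.8 kcal/mol, and its margin is 0.9 kcal/mol (how far that range reaches from its median: at least four in five of the counted steps stay within that margin); the margins told here describe the correction's spread, not the reaction energy's accuracy.

Here the rule by the count of molecules leaves -19.5 kcal/mol as it stands, and the calculation gives -21.6 kcal/mol: a gap of 2.1 kcal/mol, inside that rule's margin of 3.0 kcal/mol.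

Worked with the class's median, -19.5 kcal/mol less 1.8 kcal/mol comes to -21.3 kcal/mol, which lies 0.3 kcal/mol from the computed -21.6 kcal/mol, inside the class's margin of 0.9 kcal/mol; of the two the class's rule lands nearer. B3LYP-D3(BJ)/def2-SVP puts this step's electronic reaction energy too low: on the same geometries ωB97M-V/def2-TZVP gives -13.4 kcal/mol.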